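Question: for the step `C[N:1]=[N+:4]=[N-:2].CC[N:3]=[C:8]=S>>CC[n:3]1[n:2][n:4][n:1](C)[c:8]1=S`, which bonds change, in what sequence do the new ones appear, and how high is the barrier?

Answer: Two bonds have to be made, N1-C8 and N2-N3, and no bond breaks as drawn. In the azide `C[N:1]=[N+:4]=[N-:2]`, N1 is the nitrogen that bears the methyl group, N4 is the central nitrogen with the formal positive charge, and N2 is the terminal nitrogen with the formal negative charge. In the isothiocyanate `CC[N:3]=[C:8]=S`, N3 bears the ethyl group and C8 stands between N3 and the sulfur. N1-N4 is drawn double in the azide and single in the ring, so N1-N4 drops to a single bond. C8-N3 is drawn double in the isothiocyanate and single in the ring, so C8-N3 also drops to a single bond. N4-N2 is drawn double on both sides, and the carbon-sulfur double bond stays as drawn. The ring of `CC[n:3]1[n:2][n:4][n:1](C)[c:8]1=S` holds five atoms, N3, N2, N4, N1 and C8, with the methyl group on N1, the ethyl group on N3 and the sulfur on C8. Two things stay open at this stage: where the transition state lies on the path, and whether the two new bonds change together or one after the other.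

As drawn, from left to right, this step is a 1,3-dipolar cycloaddition of an organic azide to an isothiocyanate. This way round at the carbon-nitrogen double bond is computed here as a rival to the others; whether partners of these two kinds take it in an experiment is not said here.

What follows is electronic energy at B3LYP-D3(BJ)/def2-SVP in the gas phase wherever nothing else is named, with each barrier counted from the complex of the two partners. Bond orders are Wiberg bond orders in the IAO basis.

Watch N1 with C8 on one side and N2 with N3 on the other: at 24% of the stretch of the path in which the bonds change the electronic energy at B3LYP-D3(BJ)/def2-SVP in the gas phase is 22.1 kcal/mol above the complex of the two partners, with N1-C8 at 1.95 Å (bond order 0.33), N2-N3 at 2.78 Å (0.03). Where does the transition state lie? The transition state lies at 39% of the stretch of the path in which the bonds change. How high is it? The calculation gives a barrier of 24.6 kcal/mol in electronic energy above the complex of the two partners at B3LYP-D3(BJ)/def2-SVP in the gas phase. Beside it stands a barrier of 24.9 kcal/mol in electronic energy above the complex of the two partners at ωB97M-V/def2-TZVP//B3LYP-D3(BJ)/def2-SVP in the gas phase.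

How far have the two forming bonds come there? The two forming bonds have made 30% of their change in bond order at the transition state, on average: by that measure (under 40% early, over 60% late) it is early; where it lies on the way, in per cent of the stretch, is another measure. Which of N1-C8 and N2-N3 has come further at that saddle point? N1-C8 is further along than N2-N3 at the transition state. Do N1-C8 and N2-N3 change together or one after the other? Along the path N1-C8 changes before N2-N3. At what point is each of the two half changed? N1-C8 is half changed at 39% of the stretch of the path in which the bonds change, and N2-N3 is half changed at 71% of that stretch. The path has a single stage.

Now look again at N1-C8 and N2-N3: at 100% of the stretch of the path in which the bonds change the electronic energy at B3LYP-D3(BJ)/def2-SVP in the gas phase is 21.4 kcal/mol below the complex of the two partners, with N1-C8 at 1.38 Å (bond order 1.15), N2-N3 at 1.46 Å (1.09). At 100% of that stretch the path is not yet at its end: the energy there lies 8.2 kcal/mol above the minimum at the product end of the path. For the whole step the calculation finds a reaction energy of -29.6 kcal/mol in electronic energy between the minima at the two ends of the path at B3LYP-D3(BJ)/def2-SVP in the gas phase.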